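Which groups sit on the reacting atoms? In the oxetane `N[C@@H:2]1[O:7][CH2:3][C@H:4]1O`, C2 bears an amino group and one hydrogen, C4 bears a hydroxyl group and one hydrogen, and C3 is a methylene carbon. The reaction as drawn is `N[C@@H:2]1[O:7][CH2:3][C@H:4]1O>>N[CH:2]=[O:7].O[CH:4]=[CH2:3]`. Sorted by what happens to the bonds, this step stands with steps that start from one molecule, from two public data sets, recomputed alike, in which likewise a carbon-carbon bond breaks, a carbon-oxygen bond breaks, a carbon-carbon single bond becomes a double bond and a carbon-oxygen single bond becomes a double bond. The sorting looks at the changing bonds and at which of them share an atom, at nothing beyond in the molecule; the members hold up to 9 non-hydrogen atoms.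

How is the reactant built? Its ring has four members. O7 is the one ring oxygen, bonded to C2 and to C3, and C4 closes the ring by its bonds to C2 and C3. The amino nitrogen and O7 therefore stand on the same carbon, C2. Both C2 and C4 are drawn as stereocentres.

Which bonds are lost? C2-C4 breaks and C3-O7 breaks. These two bonds share no atom and lie across the ring from each other, so the one molecule comes apart into two.

What is new in the products? C2-O7 rises to a double bond, and C4-C3 rises to a double bond. Of the two products, `N[CH:2]=[O:7]` is formamide, in which C2 is a carbonyl carbon bearing the amino group and one hydrogen. The other, `[CH2:3]=[CH:4]O`, is ethenol, in which C4 is an alkene carbon bearing the hydroxyl group and C3 is the methylene end.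

Geometries from B3LYP-D3(BJ)/def2-SVP; on them electronic energies in the gas phase, barriers from the minimum at the reactant end of the path. Between M06-2X/def2-TZVP and ωB97M-V/def2-TZVP this step's barrier moves by -0.5 kcal/mol: from 53.8 kcal/mol to 53.3 kcal/mol. The 99 steps of its class computed alike show -0.9 kcal/mol in the median for that change, eight of ten between -1.5 kcal/mol and +0.7 kcal/mol: this step lies inside that span. A median move of -0.9 kcal/mol is less than the scatter around it: the allowance counts for more than the median; take the barrier at M06-2X/def2-TZVP of a next step computed alike and add the median of its class; the barrier at ωB97M-V/def2-TZVP should lie within 1.6 kcal/mol of that: it held in eight of ten or more of these steps. This step's own barriers, 53.8 kcal/mol at M06-2X/def2-TZVP and 53.3 kcal/mol at ωB97M-V/def2-TZVP, differ by 0.5 kcal/mol; the sum with the median, 52.9 kcal/mol, is 0.4 kcal/mol off, within the allowance. This step belongs to the 99 steps counted.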